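`CC(=O)O[C:7]1=[CH:3][CH2:5][O:6][S@@:4](=O)[CH2:1]1`

An ester group, acetyloxy, sits on C7 of the reactant, next to C1 and C3: `CC(=O)O[C:7]1=[CH:3][CH2:5][O:6][S@@:4](=O)[CH2:1]1>>CC(=O)O[C:7]([CH:3]=[CH2:5])=[CH2:1].O=[S:4]=[O:6]`. The step drawn here, read from left to right, is a retro-hetero-Diels-Alder loss of sulfur dioxide from a sultine to a diene. The reactant is a six-membered ring of four carbons, one oxygen and one sulfur, with a carbon-carbon double bond between C7 and C3. C1 is a methylene carbon between C7 and S4, C5 is a methylene carbon between C3 and O6, and C3 carries one hydrogen. Besides O6 and C1, S4 bears an oxygen outside the ring, and it is drawn with a defined configuration. The product side holds two molecules: an open-chain diene whose carbons run C1, C7, C3, C5, with the ester group on C7, and sulfur dioxide, made up of S4, O6 and the outer oxygen of the reactant. Two bonds break, C1-S4 and C5-O6, and the drawing shows no bond between atoms that were apart in the reactant. C1-C7 rises to a double bond and C3-C5 rises to a double bond. C7-C3 drops to a single bond. O6-S4 rises to a double bond. The defined configuration at S4 is gone in sulfur dioxide. Electronic energies in the gas phase are used throughout; only the level of the energy changes: the geometries are those of B3LYP-D3(BJ)/def2-SVP; a reaction energy is the difference between the separate, relaxed molecules of the two sides. For this step the calculation gives a reaction energy of 15.1 kcal/mol at B3LYP-D3(BJ)/def2-SVP and of 10.6 kcal/mol at ωB97M-V/def2-TZVP; that is a shift of -4.5 kcal/mol. In this class, with 326 steps counted, the median shift is -5.8 kcal/mol and eight of ten fall between -6.9 kcal/mol and -4.1 kcal/mol; this step, one of those counted, lies inside that span. As to a further step of the class, the reaction energy at ωB97M-V/def2-TZVP is estimated as the one at B3LYP-D3(BJ)/def2-SVP less 5.8 kcal/mol, allowing 1.7 kcal/mol, as far as that span reaches from the median; it is the shift's spread that the margin measures: how near either level comes to the true value is another matter. Applied to this step, the rule turns 15.1 kcal/mol into 9.3 kcal/mol (less 5.8 kcal/mol); at ωB97M-V/def2-TZVP the calculation gives 10.6 kcal/mol, 1.3 kcal/mol away, inside the margin.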